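Let us start with what sits where in the two reactants. On the board we have `F[C:1]1=[CH:2][CH:5]=[CH:3][C@H:8]1[SiH3:9]` and `CO[C:1]1=[CH:2][CH:5]=[CH:3][C@@H:8]1[SiH3:9]`. Both have a five-membered carbon ring with a silyl group on its one saturated carbon. That carbon is C8. Right beside it stands C1, and C1 holds the group we vary: a fluorine atom in the fluoro member, a methoxy group in the methoxy member. We write the step out with labels, `F[C:1]1=[CH:2][CH:5]=[CH:3][C@H:8]1[SiH3:9]>>F[C@:1]1([SiH3:9])[CH:2]=[CH:5][CH:3]=[CH:8]1`, and the methoxy member runs the same way, `CO[C:1]1=[CH:2][CH:5]=[CH:3][C@@H:8]1[SiH3:9]>>CO[C@@:1]1([SiH3:9])[CH:2]=[CH:5][CH:3]=[CH:8]1`. Si9-C8 breaks and Si9-C1 forms. The double bonds shift as well: C1-C2 drops to a single bond, C5-C3 drops to a single bond, C2-C5 rises to a double bond and C8-C3 rises to a double bond. The group we changed therefore sits directly on an atom that gains a bond. In the product, C1 carries the silyl group and the varied group on one saturated carbon.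

What would a chemist guess from these drawings alone? The forecaster pictured a transition state with silicon bridging C8 and C1 over a ring carrying some negative charge. It reasoned that both groups would conjugate with the ring double bonds through their lone pairs. It judged the methoxy group to be the far stronger donor, and it reasoned that this group would anchor the reactant more firmly. That anchoring was thought to be lost once C1 left the conjugated system. The forecaster expected the methoxy oxygen to work against the negative charge in the ring. It expected fluorine to stabilise that charge by induction. The forecaster concluded that the fluoro member should have the lower barrier. It guessed the width of the gap as well.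

Before any energy goes on the board, we fix the convention: barriers are counted from the reactant at its lowest located minimum; unless something else is named they are given in electronic energy, in the gas phase, at ωB97M-V/def2-TZVP//B3LYP-D3(BJ)/def2-SVP. The blind forecast that the fluoro member would have the lower barrier holds: the barrier in electronic energy above the reactant at its lowest located minimum at ωB97M-V/def2-TZVP//B3LYP-D3(BJ)/def2-SVP in the gas phase for the fluoro member, 18.2 kcal/mol, is lower than that for the methoxy member, 19.3 kcal/mol. Turning to the width of the gap, the blind forecast of 2.0 kcal/mol for the gap by which the fluoro member would lie below the other, both barriers taken in electronic energy above the reactant at its lowest located minimum at ωB97M-V/def2-TZVP//B3LYP-D3(BJ)/def2-SVP in the gas phase, came out 0.9 kcal/mol too large, which counts as a hit. In the calculation, the barrier in electronic energy above the reactant at its lowest located minimum at ωB97M-V/def2-TZVP//B3LYP-D3(BJ)/def2-SVP in the gas phase of the fluoro member lies 1.1 kcal/mol below that of the methoxy member.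

Now we look at the transition state of each member. We take Si9-C1 on the carbon that holds the varied group, then Si9-C8 on the carbon that silicon leaves, and then the evenness of the two. Our convention for them: the bond orders are of Wiberg's kind, in the IAO basis, at B3LYP-D3(BJ)/def2-SVP. The two members are about the same in the mean share of their change in bond order that the two forming and breaking bonds have made, the share of its change in bond order that Si9-C1 has made, the share of its change in bond order that Si9-C8 has made and the synchronicity, all at the transition state.

Next we ask where the step ends, with silicon settled on C1. For the two sides of each step, the reaction energy in electronic energy between the separate, relaxed molecules of the two sides at ωB97M-V/def2-TZVP//B3LYP-D3(BJ)/def2-SVP in the gas phase for the fluoro member, 8.4 kcal/mol, is lower than that for the methoxy member, 14.1 kcal/mol.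

We add one final line to the board, from the level at which the structures were optimised: the barrier in electronic energy above the reactant at its lowest located minimum at B3LYP-D3(BJ)/def2-SVP in the gas phase for the methoxy member, 20.9 kcal/mol, is higher than that for the fluoro member, 19.8 kcal/mol.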